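Student: How far does the computed barrier of this step shift, and what margin should I keep for a further step of its class?

Tutor: Begin with the drawing: `O=[S@:5](c1cccnc1)[O:6][CH2:2][C:7]#[CH:8]>>O=[S@@:5](c1cccnc1)([CH:8]=[C:7]=[CH2:2])=[O:6]`. On the sulfur S5 sit a doubly bonded oxygen, a pyridine ring and the singly bonded oxygen O6; the pyridine nitrogen stands one carbon away from the ring carbon that bears S5. O6 carries the methylene carbon C2, and next to C2 stands the alkyne carbon C7, triply bonded to the terminal carbon C8, which bears one hydrogen.

The step drawn here, read from left to right, is a [2,3] rearrangement of a propargyl sulfinate to an allenyl sulfone.

The bond C2-O6 breaks, and the new bond C8-S5 forms. O6-S5 rises to a double bond, and S5 in the product carries two doubly bonded oxygens. C7-C2 rises to a double bond, and C8-C7, triple in the reactant, is double in the product. In the product C8 bears S5 and one hydrogen. At the saddle point the reacting atoms S5, O6, C2, C7 and C8 form a ring of five atoms.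

Nothing was optimised in a solvent model: the gas-phase geometries are kept, and the energy in such a model is computed on them as they are; one level serves throughout, B3LYP-D3(BJ)/def2-SVP, and the energies are electronic; a barrier is counted from the reactant at its lowest located minimum. The barrier of this step is 32.9 kcal/mol in the gas phase, 31.2 kcal/mol in a conductor-like polarizable continuum model of acetonitrile, a shift of -1.7 kcal/mol with the change of medium. With 79 steps of this class counted, the same change of medium shifts the barrier by -1.9 kcal/mol in the median, and by -3.1 kcal/mol to -1.3 kcal/mol in eight of ten; this step belongs to those counted and lies within that span. With a further step of the class in view, the barrier in the conductor-like model of acetonitrile is estimated as the one in the gas phase less 1.9 kcal/mol, the margin being 1.2 kcal/mol (so far does the span reach from its median); no error of a continuum model is in that margin, only the spread of the shift; with 1.2 kcal/mol of margin on 1.9 kcal/mol, eight cases of ten share the sign of the shift, while its size runs from -3.1 kcal/mol to -1.3 kcal/mol. Taking this step as the case, 32.9 kcal/mol less 1.9 kcal/mol is 31.0 kcal/mol; the calculation in the conductor-like model of acetonitrile gives 31.2 kcal/mol; the gap, 0.2 kcal/mol, lies inside the margin; the barrier in the gas phase, left as it is, lies 1.7 kcal/mol from the value computed in the conductor-like model of acetonitrile.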